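`C[O:8][C@H:9](C)[C@@H:6](C)[CH2:5]N`

C9 carries a methoxy group through O8, along with a methyl group and one hydrogen. Its neighbour C6 carries a methyl group, one hydrogen and an aminomethyl arm, whose methylene carbon is C5 and whose amine nitrogen hangs on C5. The reaction as drawn is `C[O:8][C@H:9](C)[C@@H:6](C)[CH2:5]N>>C[O:8][C@@H:6](C)[C@H:9](C)[CH2:5]N`. C9-O8 breaks and C6-C5 breaks. C6-O8 forms and C9-C5 forms. The methoxy group ends on C6 and the aminomethyl arm ends on C9, while each methyl group stays on its carbon.

From these structures, both moving groups should have to pass through bridging positions at once. The forecaster reasoned that saturated carbons with no charge, no radical and no pi system would give a bridged structure no help. C5 should pay a great deal for a three-centre arrangement with two carbons. The barrier should be very high. Oxygen should be better suited to bridging. The forecaster argued, mistakenly, that the lone pairs of O8 would donate into the empty orbital developing on the carbon it leaves (a migrating oxygen bridges by donating a lone pair to the carbon it moves to); it expected C9-O8 to loosen first and O8 to reach its bridging place ahead of C5. C9-C5 should form last. The forecaster assumed that a fully bridged species would be no minimum, so it expected a single transition state and a path in one stage. The forecaster judged that the same connectivity on both sides would put the transition state central.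

Now the calculation, where energies are given in electronic energy at B3LYP-D3(BJ)/def2-SVP in the gas phase, unless something else is named, and a barrier is counted from the minimum at the reactant end of the path. Bond orders are Wiberg bond orders in the IAO basis and charges are IAO charges.

Take C9-O8 and C6-C5, the two bonds that break: at 27% of the stretch of the path in which the bonds change the electronic energy at B3LYP-D3(BJ)/def2-SVP in the gas phase is 71.6 kcal/mol above the minimum at the reactant end of the path, with C9-C5 at 2.38 Å (bond order 0.07), C6-O8 at 2.39 Å (0.03), C6-C5 at 1.97 Å (0.69), C9-O8 at 2.03 Å (0.56).

Where does the transition state lie? The transition state comes at 50% of the stretch of the path in which the bonds change. The blind forecast that the transition state would be central holds: the four forming and breaking bonds have made 50% of their change in bond order at the transition state, on average: by that measure (under 40% early, over 60% late) it is central; where it lies on the way, in per cent of the stretch, is another measure.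

Do the bonds at C9 change together or one after the other? The blind forecast that C9-O8 would change before C9-C5 along the path holds: along the path C9-O8 changes before C9-C5. At O8, C9-O8 is half changed at 32% of the stretch of the path in which the bonds change, and C6-O8 is half changed at 68% of that stretch. For the course overall, the blind forecast that the path would run in one stage holds: the path runs in one stage.

How high is the climb? The calculation gives a barrier in electronic energy above the minimum at the reactant end of the path at ωB97M-V/def2-TZVP//B3LYP-D3(BJ)/def2-SVP in the gas phase that comes to 99.0 kcal/mol. Beside it stands a barrier in electronic energy above the minimum at the reactant end of the path at B3LYP-D3(BJ)/def2-SVP in the gas phase that comes to 92.2 kcal/mol. The blind forecast of 62.0 kcal/mol for the barrier in electronic energy above the minimum at the reactant end of the path at B3LYP-D3(BJ)/def2-SVP in the gas phase came out 30.2 kcal/mol too low.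

Then look at C9-C5 and C6-O8, the two bonds that form: at 73% of the stretch of the path in which the bonds change the electronic energy at B3LYP-D3(BJ)/def2-SVP in the gas phase is 71.6 kcal/mol above the minimum at the reactant end of the path, with C9-C5 at 1.97 Å (bond order 0.69), C6-O8 at 2.03 Å (0.56), C6-C5 at 2.38 Å (0.07), C9-O8 at 2.39 Å (0.03). C9-C5 is ahead of C6-O8 here, so the guess that C9-C5 would form last does not hold. The point at 73% of that stretch is not the path's end: its energy stands 71.6 kcal/mol above the minimum at the product end of the path. Overall there is a reaction energy in electronic energy between the minima at the two ends of the path at B3LYP-D3(BJ)/def2-SVP in the gas phase that comes to 0.0 kcal/mol.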